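`N#C[C@:6]12[CH:9]=[CH:11][C@H:8]([CH2:3][CH2:7]1)[C:10](C(F)(F)F)=[C:5]2[N+](=O)[O-]`

Two bonds have to break, C6-C7 and C8-C3, in `N#C[C@:6]12[CH:9]=[CH:11][C@H:8]([CH2:3][CH2:7]1)[C:10](C(F)(F)F)=[C:5]2[N+](=O)[O-]>>N#C[c:6]1[cH:9][cH:11][cH:8][c:10](C(F)(F)F)[c:5]1[N+](=O)[O-].[CH2:3]=[CH2:7]`. The drawing shows no bond forming between atoms that were unbonded. C3 and C7 are joined to each other and make up a two-carbon bridge between the bridgeheads C6 and C8. This bridge leaves as `[CH2:3]=[CH2:7]`, and C3-C7 rises to a double bond. The six-membered ring that stays behind runs through C6, C9, C11, C8, C10 and C5. It carries the cyano group on C6, the nitro group on C5 and the trifluoromethyl group on C10, and it ends as the ring of `N#Cc1cccc(C(F)(F)F)c1[N+](=O)[O-]`. The step drawn here, read from left to right, is a retro-Diels-Alder loss of an alkene from a bicyclooctadiene to an arene.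

How high is the saddle point between `N#C[C@:6]12[CH:9]=[CH:11][C@H:8]([CH2:3][CH2:7]1)[C:10](C(F)(F)F)=[C:5]2[N+](=O)[O-]` and these products? Does one number describe it, or does the number depend on the kind of energy quoted and on the point from which it is counted? As a convention, unless something else is named, an energy here is an electronic energy at ωB97M-V/def2-TZVP on geometries from B3LYP-D3(BJ)/def2-SVP in the gas phase, and a barrier is counted from the reactant at its lowest located minimum. For the breaking of C6-C7 and C8-C3, the calculation finds a barrier in electronic energy above the reactant at its lowest located minimum at ωB97M-V/def2-TZVP//B3LYP-D3(BJ)/def2-SVP in the gas phase that comes to 34.3 kcal/mol.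

The first move away from the bare electronic energy brings in zero-point energy. With it, the step has a barrier in electronic energy with zero-point energy above the reactant at its lowest located minimum at ωB97M-V/def2-TZVP//B3LYP-D3(BJ)/def2-SVP in the gas phase that comes to 31.7 kcal/mol. Thermal terms lead on to enthalpy, and the step then shows a barrier in enthalpy above the reactant at its lowest located minimum at ωB97M-V/def2-TZVP//B3LYP-D3(BJ)/def2-SVP in the gas phase that comes to 32.0 kcal/mol. The next kind is free energy, and here the computed value is a barrier in free energy (harmonic, 1 atm) above the reactant at its lowest located minimum at ωB97M-V/def2-TZVP//B3LYP-D3(BJ)/def2-SVP in the gas phase that comes to 31.7 kcal/mol. In the treatment of low modes after Grimme, the entropy of each vibration lies between that of a harmonic oscillator and that of a free rotor, the softer the vibration the closer to the rotor, while zero-point energy and enthalpy stay harmonic. Treated this way, the vibrations give a barrier in free energy (low modes after Grimme, 1 atm) above the reactant at its lowest located minimum at ωB97M-V/def2-TZVP//B3LYP-D3(BJ)/def2-SVP in the gas phase that comes to 31.5 kcal/mol.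

The standard state remains as a last setting. For harmonic vibrations, the other standard state gives a barrier in free energy (harmonic, 1 M) above the reactant at its lowest located minimum at ωB97M-V/def2-TZVP//B3LYP-D3(BJ)/def2-SVP in the gas phase that comes to 31.7 kcal/mol. For low modes after Grimme, the same change of standard state gives a barrier in free energy (low modes after Grimme, 1 M) above the reactant at its lowest located minimum at ωB97M-V/def2-TZVP//B3LYP-D3(BJ)/def2-SVP in the gas phase that comes to 31.5 kcal/mol. The comparison between kinds of energy can also be written as a shift of the barrier. At B3LYP-D3(BJ)/def2-SVP in the gas phase, free energy (low modes after Grimme, 1 M) in place of electronic energy lowers the barrier, counted from the reactant at its lowest located minimum, by 2.8 kcal/mol.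

From where is the barrier counted? The step starts from a single molecule, so the drawing holds no pair of partners to separate. The path has a starting point of its own, and from it the step has a barrier in electronic energy above the minimum at the reactant end of the path at ωB97M-V/def2-TZVP//B3LYP-D3(BJ)/def2-SVP in the gas phase that comes to 34.2 kcal/mol.

Where does the path end? It ends at the two products drawn above. The step has a reaction energy in electronic energy between the minima at the two ends of the path at ωB97M-V/def2-TZVP//B3LYP-D3(BJ)/def2-SVP in the gas phase that comes to 0.6 kcal/mol. The same path has a reaction energy in electronic energy between the minima at the two ends of the path at B3LYP-D3(BJ)/def2-SVP in the gas phase that comes to -6.2 kcal/mol.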